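`O=[C:8]=[CH:2]Br.COC(OC)[CH:5]=[O:1]>>COC(OC)[C@H:5]1[C@H:2](Br)[C:8](=O)[O:1]1`

`O=[C:8]=[CH:2]Br.C1CC([CH:5]=[O:1])C1>>O=[C:8]1[C@@H:2](Br)[C@H:5](C2CCC2)[O:1]1`

The two reactions drawn here belong to one class: read from left to right, each is a [2+2] cycloaddition of a ketene with a carbonyl compound to a beta-lactone.

The single change between the two structures is the group on C5, the aldehyde carbon of the carbonyl partner. In the dimethoxymethyl member that group is a carbon bearing one hydrogen and two methoxy groups, and the partner is dimethoxyacetaldehyde. In the cyclobutyl member it is a cyclobutane ring joined through one of its carbons, and the partner is cyclobutanecarbaldehyde. The other molecule is the same in both members: bromoketene, whose C2 carries the bromine and one hydrogen and whose C8 is double-bonded to C2 and to its own oxygen. In both members two bonds form, C2-C5 and C8-O1. No bond breaks outright: C2-C8 drops to a single bond, and C5-O1 drops to a single bond. The changed group sits directly on C5, an atom that gains a bond. Each product holds a four-membered ring of three carbons and one oxygen. In that ring C8 carries its outer oxygen as a carbonyl, C2 bears the bromine, and C5 bears the dimethoxymethyl group in one product and the cyclobutyl group in the other.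

Gaps of 1.0 kcal/mol or less are left uncalled; a barrier means, for both members, the height above the separated molecules; each structure is the one optimised at B3LYP-D3(BJ)/def2-SVP, whatever the level of its energy; the numbers compared are electronic energies in the gas phase.

For the dimethoxymethyl member the barrier at B3LYP-D3(BJ)/def2-SVP is 11.4 kcal/mol, for the cyclobutyl member it is 12.5 kcal/mol; between the two lies a gap of 1.1 kcal/mol, the dimethoxymethyl member being the lower.

The dimethoxymethyl member's barrier stands at 15.8 kcal/mol and the cyclobutyl member's at 17.0 kcal/mol at ωB97M-V/def2-TZVP; the gap is 1.2 kcal/mol, and the lower barrier is the dimethoxymethyl member's.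

The barriers move by +4.4 kcal/mol for the dimethoxymethyl member and by +4.5 kcal/mol for the cyclobutyl member between B3LYP-D3(BJ)/def2-SVP and ωB97M-V/def2-TZVP; the gap, the cyclobutyl member's barrier less the dimethoxymethyl member's, goes from +1.1 kcal/mol to +1.2 kcal/mol: a move of 0.1 kcal/mol.

Over 461 counted pairs, made of 357 reactions of this class, the median size of a barrier's move is 4.7 kcal/mol, that of a gap's move 0.7 kcal/mol; 1.5 kcal/mol or less is the move of eight gaps in ten; the order that is called at B3LYP-D3(BJ)/def2-SVP, in 338 pairs, stands at ωB97M-V/def2-TZVP in 306, is turned round in 4 and is too close to call in 28; this pair is among those counted.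

For a further pair of this class, what the gap is at B3LYP-D3(BJ)/def2-SVP serves as the estimate at ωB97M-V/def2-TZVP, and eight of ten stay within 1.5 kcal/mol of that; a barrier by itself moves by 4.7 kcal/mol in the median, at least twice as far as a gap (0.7 kcal/mol); how true either level is lies outside these numbers.

Here the gap moves by 0.1 kcal/mol, which is within the allowance of 1.5 kcal/mol; and the order stands: the lower barrier is the dimethoxymethyl member's at B3LYP-D3(BJ)/def2-SVP and at ωB97M-V/def2-TZVP.

How often such an estimate holds was counted on some computed cases of the class; for further cases it may hold less often.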